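Note to self, reading the drawing `Cl[C:6](=[CH2:7])[CH:4]=[O:5].C1C[CH:9]=[CH:1]1>>Cl[C:6]1=[CH:4][O:5][C@@H:9]2CC[C@@H:1]2[CH2:7]1` for what sits at the reacting atoms: C7 is a methylene end, its neighbour C6 carries the chlorine, and C4 is an aldehyde carbon bearing one hydrogen and double-bonded to O5. As drawn, from left to right, this step is a hetero-Diels-Alder reaction of a heterodiene with an alkene. On the left, the heterodiene is this chlorinated unsaturated aldehyde, with the chain C7, C6, C4, O5. The alkene is cyclobutene; C1 and C9 each carry one hydrogen and a ring methylene. On the product side, two bonds are new: C7-C1 and O5-C9. C7-C6 drops to a single bond, C4-O5 drops to a single bond, C1-C9 drops to a single bond, and C6-C4 rises to a double bond. The product has a six-membered ring holding oxygen O5 and the chlorine-bearing C6, fused to a four-membered ring through C1-C9, and C1 and C9 are drawn as stereocentres. A reaction energy is the difference between the separate, relaxed molecules of the two sides; all energies are electronic energies in the gas phase; both levels are run on one set of geometries, from B3LYP-D3(BJ)/def2-SVP. At B3LYP-D3(BJ)/def2-SVP this step's reaction energy is -38.0 kcal/mol; at B3LYP-D3(BJ)/def2-TZVP it is -31.5 kcal/mol: a shift of +6.5 kcal/mol. Among the 174 steps counted for this class, shifts run from +6.6 kcal/mol to +7.9 kcal/mol in eight cases of ten, with a median of +7.1 kcal/mol; among those counted, this step lies under that span. With a further step of this class in hand, its reaction energy at B3LYP-D3(BJ)/def2-SVP plus 7.1 kcal/mol stands for the one at B3LYP-D3(BJ)/def2-TZVP; the margin is 0.8 kcal/mol, as far as that span reaches from the median; that margin is on the change of level alone. On this step: -38.0 kcal/mol plus 7.1 kcal/mol gives -30.9 kcal/mol, against -31.5 kcal/mol at B3LYP-D3(BJ)/def2-TZVP; the difference, 0.6 kcal/mol, is inside the margin; since the margin is the span's longer side, a step beyond the end nearer the median can still lie inside it.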